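`CC/[CH:3]=[CH:4]\[CH:5]=[CH2:1].CN(C)C(=O)[C:8]#[CH:2]`

Two bonds have to be made, C1-C2 and C3-C8, in the reaction as drawn: `CC/[CH:3]=[CH:4]\[CH:5]=[CH2:1].CN(C)C(=O)[C:8]#[CH:2]>>CC[C@@H:3]1[CH:4]=[CH:5][CH2:1][CH:2]=[C:8]1C(=O)N(C)C`. No bond has to break outright. C1-C5 drops to a single bond, and C4-C3 drops to a single bond. C5-C4 rises to a double bond. The triple bond C2-C8 drops to a double bond.

Which groups stand on the atoms that react? The ethyl group stands on C3 and the dimethylamide group on C8, so the new bond C3-C8 joins the two substituted carbons. C1 is the methylene end of the diene, and C2 is the hydrogen-bearing end of the alkyne. In the product, C1, C2, C8, C3, C4 and C5 make a six-membered ring.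

What kind of step is this? The step drawn here, read from left to right, is a Diels-Alder reaction with an alkyne as the dienophile. Turning an acyl group about its bond to the alkyne carbon can give more than one saddle point, and only one of them is given here, so its barrier is not shown to be the lowest; a check of eight reactions of amide, aldehyde, trifluoromethyl ketone and diester alkynes (b3lyp-d3bj with def2-svp, up to five starts each) found two to four, the two lowest about the same in height on six, close on two.

Where does the saddle point come from? The saddle point and the minima on both sides were optimised at B3LYP-D3(BJ)/def2-SVP in the gas phase, and every other level below is a single point on those structures. At the saddle point the reacting atoms form a ring of six atoms.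

That leaves the energies, and three questions about them. What does each other level do to the barrier, taken one level at a time? What height does the barrier then have at each level? And what energy separates the two ends of the step? Unless the sentence names something else, read every energy as electronic energy at B3LYP-D3(BJ)/def2-SVP in the gas phase and every barrier as measured from the separated molecules.

Take the shifts one level at a time. In the first single point, set against B3LYP-D3(BJ)/def2-SVP, B3LYP/6-31G(d)//B3LYP-D3(BJ)/def2-SVP raises the barrier, counted from the separated molecules, by 10.1 kcal/mol; both barriers are in electronic energy in the gas phase. In the second, set against B3LYP-D3(BJ)/def2-SVP, M06-2X/def2-TZVP//B3LYP-D3(BJ)/def2-SVP raises the barrier, counted from the separated molecules, by 6.9 kcal/mol; both barriers are in electronic energy in the gas phase. In the third, set against B3LYP-D3(BJ)/def2-SVP, PBE0-D3(BJ)/def2-SVP//B3LYP-D3(BJ)/def2-SVP lowers the barrier, counted from the separated molecules, by 1.4 kcal/mol; both barriers are in electronic energy in the gas phase. The remaining two levels carry one functional name and two basis sets. In the first of them, set against B3LYP-D3(BJ)/def2-SVP, ωB97X-D/6-311+G(d,p)//B3LYP-D3(BJ)/def2-SVP raises the barrier, counted from the separated molecules, by 7.0 kcal/mol; both barriers are in electronic energy in the gas phase. In the second of them, set against B3LYP-D3(BJ)/def2-SVP, ωB97X-D/def2-SVP//B3LYP-D3(BJ)/def2-SVP raises the barrier, counted from the separated molecules, by 4.6 kcal/mol; both barriers are in electronic energy in the gas phase.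

How high is the saddle point at each level? With the saddle point and the minima on both sides kept as optimised at B3LYP-D3(BJ)/def2-SVP, the barrier in electronic energy above the separated molecules in the gas phase comes to 15.5 kcal/mol at B3LYP-D3(BJ)/def2-SVP, 25.6 kcal/mol at B3LYP/6-31G(d), 22.4 kcal/mol at M06-2X/def2-TZVP, 14.1 kcal/mol at PBE0-D3(BJ)/def2-SVP, 22.5 kcal/mol at ωB97X-D/6-311+G(d,p) and 20.1 kcal/mol at ωB97X-D/def2-SVP.

What separates the two ends of the step? Starting from the geometry's own level, the calculation gives a reaction energy of -67.1 kcal/mol in electronic energy between the separate, relaxed molecules of the two sides at B3LYP-D3(BJ)/def2-SVP in the gas phase. The first single point yields a reaction energy of -56.8 kcal/mol in electronic energy between the separate, relaxed molecules of the two sides at B3LYP/6-31G(d)//B3LYP-D3(BJ)/def2-SVP in the gas phase. The second yields a reaction energy of -62.7 kcal/mol in electronic energy between the separate, relaxed molecules of the two sides at M06-2X/def2-TZVP//B3LYP-D3(BJ)/def2-SVP in the gas phase. The third comes to a reaction energy of -77.1 kcal/mol in electronic energy between the separate, relaxed molecules of the two sides at PBE0-D3(BJ)/def2-SVP//B3LYP-D3(BJ)/def2-SVP in the gas phase. The fourth comes to a reaction energy of -66.8 kcal/mol in electronic energy between the separate, relaxed molecules of the two sides at ωB97X-D/6-311+G(d,p)//B3LYP-D3(BJ)/def2-SVP in the gas phase. The fifth yields a reaction energy of -73.7 kcal/mol in electronic energy between the separate, relaxed molecules of the two sides at ωB97X-D/def2-SVP//B3LYP-D3(BJ)/def2-SVP in the gas phase.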